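The bonds to be made in `CC[C:3](C(=O)OC)=[N+:8]=[N-:5].Cl[C:1]#[CH:6]>>CC[C@@:3]1(C(=O)OC)[N:8]=[N:5][CH:6]=[C:1]1Cl` are C3-C1, from the carbon end of the diazo unit to the chlorine-bearing alkyne carbon, and N5-C6, from the terminal nitrogen to the hydrogen-bearing alkyne carbon; no bond has to break outright. One molecule is a diazo ester. Its C3 carries an ethyl group and a methyl ester group and is doubly bonded to N8, which bears the formal positive charge, while N5 bears the formal negative charge. The other molecule is chloroacetylene, a triple bond with the chlorine atom on C1 and the hydrogen atom on C6. As the two new bonds form, C3-N8 drops to a single bond and C1-C6 drops to a double bond. The product is a neutral ring of five atoms, C3, N8, N5, C6 and C1, with no formal charges left on the nitrogen atoms. C3 now bears the ring bond to C1, and N5 bears the ring bond to C6.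

44 reactions that we have computed ourselves make up a card (a summary in numbers, counted over reactions of one class) of this reaction's class: each is, as drawn, a 1,3-dipolar cycloaddition of a diazo compound to an alkyne; they all pair a diazo compound with a terminal alkyne; of each the card counts the path that bonds the substituted carbon of the alkyne to the carbon end of the dipole. A barrier counts from the separated molecules; all energies are electronic, at ωB97M-V/def2-TZVP//B3LYP-D3(BJ)/def2-SVP in the gas phase. Half of the card's barriers lie under 15.3 kcal/mol, half over it; the middle eight tenths reach from 12.3 kcal/mol to 18.8 kcal/mol. Tried on its own members, each left out in turn, the median of the others misses the calculated barrier by 2.6 kcal/mol on the mean; 55% of these estimates lie within two kcal/mol. Left out in its turn, this reaction is given 15.0 kcal/mol. For this reaction the calculation gives a barrier of 17.1 kcal/mol. That lies inside the span of the card's middle eight tenths. By 2.1 kcal/mol the estimate is too low: a miss about as large as the card's mean error, 2.6 kcal/mol. At the saddle point, C3-C1: between 2.24 Å and 2.34 Å in eight of ten of the card's reactions, 2.27 Å by the card's estimate, 2.27 Å in the calculation; N5-C6: between 2.12 Å and 2.33 Å in eight of ten of the card's reactions, 2.30 Å by the card's estimate, 2.26 Å in the calculation.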